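Start with the drawing, `Cl/[CH:2]=[CH:7]/[CH:4]=[CH:9]/CCC[CH:8]=[CH2:1]>>Cl[C@H:2]1[CH2:1][C@H:8]2CCC[C@H:9]2[CH:4]=[CH:7]1`: chlorine sits on C2, at one end of the conjugated chain C2, C7, C4, C9. A tether of three methylene groups runs from C9 to C8, and C8 carries a terminal alkene ending in the methylene C1. C9-C8 forms and C2-C1 forms. C4-C7 rises to a double bond, while C9-C4, C7-C2 and C8-C1 each drop to a single bond. The product as drawn has a six-membered ring fused to a five-membered ring. As drawn, from left to right, this step is an intramolecular Diels-Alder reaction.

What would one expect from these structures alone? The forecaster judged the chlorine on C2 a weak modulator of the chain. It assumed an extended reactant at the lowest minimum. It reasoned that folding the tether into a compact shape would add to an intrinsic concerted barrier. The forecaster reasoned that turning two pi bonds into two sigma bonds should be strongly downhill. It expected the lost conjugation of the chlorine and the cis ring fusion to temper that.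

Now the calculation. The level is ωB97M-V/def2-TZVP//B3LYP-D3(BJ)/def2-SVP in the gas phase, the energies are given in electronic energy and a barrier is counted from the reactant at its lowest located minimum, unless something else is named. The cis saddle point comes with a barrier of 26.7 kcal/mol in electronic energy above the reactant at its lowest located minimum at ωB97M-V/def2-TZVP//B3LYP-D3(BJ)/def2-SVP in the gas phase. The blind forecast of 28.0 kcal/mol for the barrier in electronic energy above the reactant at its lowest located minimum at ωB97M-V/def2-TZVP//B3LYP-D3(BJ)/def2-SVP in the gas phase proved 1.3 kcal/mol too high, which counts as a hit.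

Next, the kind of energy. Zero-point energy is the vibrational energy that a molecule keeps even at absolute zero. With that term included, the calculation arrives at a barrier of 27.7 kcal/mol in electronic energy with zero-point energy above the reactant at its lowest located minimum at ωB97M-V/def2-TZVP//B3LYP-D3(BJ)/def2-SVP in the gas phase. Enthalpy brings a barrier of 26.2 kcal/mol in enthalpy above the reactant at its lowest located minimum at ωB97M-V/def2-TZVP//B3LYP-D3(BJ)/def2-SVP in the gas phase. Free energy comes next, with a barrier of 30.9 kcal/mol in free energy (harmonic, 1 atm) above the reactant at its lowest located minimum at ωB97M-V/def2-TZVP//B3LYP-D3(BJ)/def2-SVP in the gas phase. Moving the standard state gives a barrier of 30.9 kcal/mol in free energy (harmonic, 1 M) above the reactant at its lowest located minimum at ωB97M-V/def2-TZVP//B3LYP-D3(BJ)/def2-SVP in the gas phase. Treating the low modes differently yields a barrier of 29.8 kcal/mol in free energy (low modes after Grimme, 1 atm) above the reactant at its lowest located minimum at ωB97M-V/def2-TZVP//B3LYP-D3(BJ)/def2-SVP in the gas phase. The standard state changes once more in a barrier of 29.8 kcal/mol in free energy (low modes after Grimme, 1 M) above the reactant at its lowest located minimum at ωB97M-V/def2-TZVP//B3LYP-D3(BJ)/def2-SVP in the gas phase.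

Now the method itself: with the saddle point and the minima on both sides kept as optimised at B3LYP-D3(BJ)/def2-SVP, the barrier in electronic energy above the reactant at its lowest located minimum in the gas phase comes to 21.7 kcal/mol at B3LYP-D3(BJ)/def2-SVP, 28.7 kcal/mol at B3LYP/6-31G(d), 21.5 kcal/mol at PBE0-D3(BJ)/def2-TZVP, 28.3 kcal/mol at ωB97X-D/def2-TZVP and 26.7 kcal/mol at ωB97M-V/def2-TZVP. Three shifts are worth keeping in these notes. First, from B3LYP-D3(BJ)/def2-SVP to B3LYP/6-31G(d)//B3LYP-D3(BJ)/def2-SVP the barrier, counted from the reactant at its lowest located minimum, rises by 7.0 kcal/mol; both barriers are in electronic energy in the gas phase. Second, from B3LYP-D3(BJ)/def2-SVP to ωB97X-D/def2-TZVP//B3LYP-D3(BJ)/def2-SVP the barrier, counted from the reactant at its lowest located minimum, rises by 6.6 kcal/mol; both barriers are in electronic energy in the gas phase. Third, from B3LYP-D3(BJ)/def2-SVP to PBE0-D3(BJ)/def2-TZVP//B3LYP-D3(BJ)/def2-SVP the barrier, counted from the reactant at its lowest located minimum, moves by 0.2 kcal/mol: the two values count as about the same; both barriers are in electronic energy in the gas phase.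

Last, where the step leads. The path ends with a -38.3 kcal/mol reaction energy in electronic energy between the minima at the two ends of the path at B3LYP-D3(BJ)/def2-SVP in the gas phase. The same path has a -42.1 kcal/mol reaction energy in electronic energy between the minima at the two ends of the path at ωB97M-V/def2-TZVP//B3LYP-D3(BJ)/def2-SVP in the gas phase. The step shows a -38.9 kcal/mol reaction energy in electronic energy between the reactant and the product, each at its lowest located minimum at ωB97M-V/def2-TZVP//B3LYP-D3(BJ)/def2-SVP in the gas phase. The blind forecast of -36.0 kcal/mol for the reaction energy in electronic energy between the reactant and the product, each at its lowest located minimum at ωB97M-V/def2-TZVP//B3LYP-D3(BJ)/def2-SVP in the gas phase proved 2.9 kcal/mol too high.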